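The question: how high is the barrier of `CC(=O)/[CH:8]=[CH:2]/[CH:3]=[CH2:6].c1coc(C[CH:7]=[O:1])n1>>CC(=O)[C@H:8]1[CH:2]=[CH:3][CH2:6][O:1][C@@H:7]1Cc1ncco1`, and from what is it counted? An acetyl group sits on C8, which opens the chain C8, C2, C3, C6, and C6 is a methylene end. C7 is the aldehyde carbon, double-bonded to O1, and a methylene group links it to an oxazole ring. The new bonds C8-C7 and C6-O1 close a six-membered ring. In that ring C2-C3 rises to a double bond, while C8-C2, C3-C6 and C7-O1 each drop to a single bond. The step drawn here, read from left to right, is a hetero-Diels-Alder reaction of a diene with a heterodienophile. The transition state is exo, with the acetyl carbonyl s-trans to the C8-C2 double bond, and its reacting atoms form a ring of six atoms.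

The forecaster reasoned that the acetyl group pulled electron density out of the diene. The forecaster judged the aldehyde carbonyl to be electron poor, with a strong pi bond that had to be broken. It reasoned that this pairing would give weak frontier-orbital matching in either direction. The forecaster concluded that the barrier should stand above that of an all-carbon cycloaddition between matched partners. For the energy of the whole step, the forecaster reasoned that two pi bonds would be traded for a carbon-carbon and a carbon-oxygen sigma bond. It expected the acetyl group to lose its conjugation with the diene when C8 became saturated. The forecaster judged that the step would be downhill by less than a carbon-only cycloaddition.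

The answer needs a convention: what follows is electronic energy at ωB97M-V/def2-TZVP on geometries from B3LYP-D3(BJ)/def2-SVP in the gas phase, with each barrier counted from the separated molecules, wherever nothing else is named. The step then has a barrier of 22.8 kcal/mol in electronic energy above the separated molecules at ωB97M-V/def2-TZVP//B3LYP-D3(BJ)/def2-SVP in the gas phase. The blind forecast of 34.0 kcal/mol for the barrier in electronic energy above the separated molecules at ωB97M-V/def2-TZVP//B3LYP-D3(BJ)/def2-SVP in the gas phase was 11.2 kcal/mol too high.

The same saddle point carries a different number in each kind of energy. With zero-point energy included, the step has a barrier of 25.5 kcal/mol in electronic energy with zero-point energy above the separated molecules at ωB97M-V/def2-TZVP//B3LYP-D3(BJ)/def2-SVP in the gas phase. Enthalpy brings a barrier of 24.3 kcal/mol in enthalpy above the separated molecules at ωB97M-V/def2-TZVP//B3LYP-D3(BJ)/def2-SVP in the gas phase. Free energy brings a barrier of 40.0 kcal/mol in free energy (harmonic, 1 atm) above the separated molecules at ωB97M-V/def2-TZVP//B3LYP-D3(BJ)/def2-SVP in the gas phase. Low modes after Grimme bring a barrier of 40.6 kcal/mol in free energy (low modes after Grimme, 1 atm) above the separated molecules at ωB97M-V/def2-TZVP//B3LYP-D3(BJ)/def2-SVP in the gas phase.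

A standard state fixes the reference at which each species enters a free energy, and for dissolved species that reference is a concentration. On the molar scale the harmonic treatment gives a barrier of 38.1 kcal/mol in free energy (harmonic, 1 M) above the separated molecules at ωB97M-V/def2-TZVP//B3LYP-D3(BJ)/def2-SVP in the gas phase. The Grimme treatment on that scale gives a barrier of 38.7 kcal/mol in free energy (low modes after Grimme, 1 M) above the separated molecules at ωB97M-V/def2-TZVP//B3LYP-D3(BJ)/def2-SVP in the gas phase.

The zero of the count can move as well. The complex that the two molecules form is the second zero, and there the step shows a barrier of 28.2 kcal/mol in electronic energy above the complex of the two partners at ωB97M-V/def2-TZVP//B3LYP-D3(BJ)/def2-SVP in the gas phase. Free energy from that zero comes to a barrier of 34.3 kcal/mol in free energy (harmonic, 1 atm) above the complex of the two partners at ωB97M-V/def2-TZVP//B3LYP-D3(BJ)/def2-SVP in the gas phase.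

The step ends in the ring `CC(=O)[C@H]1C=CCO[C@@H]1Cc1ncco1`. The path has a reaction energy of -14.2 kcal/mol in electronic energy between the minima at the two ends of the path at ωB97M-V/def2-TZVP//B3LYP-D3(BJ)/def2-SVP in the gas phase. The step also has a reaction energy of -25.8 kcal/mol in electronic energy between the separate, relaxed molecules of the two sides at ωB97M-V/def2-TZVP//B3LYP-D3(BJ)/def2-SVP in the gas phase. The blind forecast of -13.0 kcal/mol for the reaction energy in electronic energy between the separate, relaxed molecules of the two sides at ωB97M-V/def2-TZVP//B3LYP-D3(BJ)/def2-SVP in the gas phase was 12.8 kcal/mol too high.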